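`C[C:2]#[N+:4][S-:6].C[C:7](C)=[CH:8]CC#N`

What does putting a formyl group in place of the cyanomethyl group on C8 do to this ring closure?

Let us begin with what the drawings show. The cyanomethyl member is `C[C:2]#[N+:4][S-:6].C[C:7](C)=[CH:8]CC#N>>C[C:2]1=[N:4][S:6][C:7](C)(C)[C@@H:8]1CC#N`, and the formyl member is `C[C:2]#[N+:4][S-:6].C[C:7](C)=[CH:8]C=O>>C[C:2]1=[N:4][S:6][C:7](C)(C)[C@H:8]1C=O`. In `C[C:2]#[N+:4][S-:6]` the chain runs C2, N4, S6, with a methyl group on C2, a positive charge on N4 and a negative charge on S6. In the other molecule, C7 carries two methyl groups in both members. C8 carries one hydrogen and the group that varies. Two bonds form, C2-C8 and S6-C7. The product is drawn with a five-membered ring. The change sits on C8, an atom that gains a bond. In the cyanomethyl member a methylene stands between C8 and the cyano group, and in the formyl member the carbonyl carbon is bonded directly to C8.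

The forecaster reasoned that electron density would flow from the sulfur end into the double bond. It reasoned that the methylene would insulate the cyano group from C8. The forecaster argued that the formyl group would conjugate with the double bond, and it reasoned that this would lower the empty orbital and polarize it toward C7. The sulfur should then attack that carbon. The forecaster concluded that the formyl member would have the lower barrier, and it guessed a size for the gap.

Energies are given in electronic energy at ωB97M-V/def2-TZVP//B3LYP-D3(BJ)/def2-SVP in the gas phase, unless something else is named, and a barrier is counted from the separated molecules. The blind forecast that the formyl member would have the lower barrier holds: the barrier in electronic energy above the separated molecules at ωB97M-V/def2-TZVP//B3LYP-D3(BJ)/def2-SVP in the gas phase for the formyl member, 6.1 kcal/mol, is lower than that for the cyanomethyl member, 10.9 kcal/mol. As for the size of the gap, the blind forecast of 4.0 kcal/mol for the gap by which the formyl member would lie below the other, both barriers taken in electronic energy above the separated molecules at ωB97M-V/def2-TZVP//B3LYP-D3(BJ)/def2-SVP in the gas phase, came out 0.8 kcal/mol too small, which counts as a hit. In the calculation, the barrier in electronic energy above the separated molecules at ωB97M-V/def2-TZVP//B3LYP-D3(BJ)/def2-SVP in the gas phase of the formyl member lies 4.8 kcal/mol below that of the cyanomethyl member.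

Now the transition states. Bond orders are Wiberg bond orders in the IAO basis, at B3LYP-D3(BJ)/def2-SVP. The transition state is early in both members. Start with C2-C8, the bond that ends on the atom carrying the changed group. The two members are about the same in the mean share of their change in bond order that the two forming bonds have made and the share of its change in bond order that C2-C8 has made, all at the transition state. Now S6-C7, the other forming bond. The share of its change in bond order that S6-C7 has made at the transition state of the cyanomethyl member, 28%, is smaller than that at the transition state of the formyl member, 38%. How evenly do the two forming bonds change? The synchronicity at the transition state of the formyl member, 0.85, is smaller than that at the transition state of the cyanomethyl member, 0.93.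

Each step ends in its ring, and the reaction energy in electronic energy between the separate, relaxed molecules of the two sides at ωB97M-V/def2-TZVP//B3LYP-D3(BJ)/def2-SVP in the gas phase for the formyl member, -45.4 kcal/mol, is higher than that for the cyanomethyl member, -48.9 kcal/mol. For a second look at the two barriers, the barrier in electronic energy above the separated molecules at B3LYP-D3(BJ)/def2-SVP in the gas phase for the cyanomethyl member, 5.7 kcal/mol, is higher than that for the formyl member, 2.8 kcal/mol.

Does the barrier go along with the share of change made by S6-C7 at the transition state?

In this pair the lower barrier in electronic energy above the separated molecules at ωB97M-V/def2-TZVP//B3LYP-D3(BJ)/def2-SVP in the gas phase goes with the larger share of its change in bond order that S6-C7 has made at the transition state.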